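`C=C[C:8]#[N+:6][O-:5].CC(C)(C)[C:1]#[CH:4]>>C=C[c:8]1[n:6][o:5][cH:4][c:1]1C(C)(C)C`

`C=C[C:8]#[N+:6][O-:5].CO[C:1]#[CH:4]>>C=C[c:8]1[n:6][o:5][cH:4][c:1]1OC`

The two reactions shown share their class: either one, taken from left to right as drawn, is a 1,3-dipolar cycloaddition of a nitrile oxide to an alkyne.

A single group separates the two drawings: the tert-butyl member has a tert-butyl group on C1 where the methoxy member has a methoxy group, joined through its oxygen. On the left-hand side of each reaction stand two molecules. One is common to both reactions: a nitrile oxide with a vinyl group on C8, C8 triply bonded to N6, and N6, with a formal positive charge, bonded to O5, with a formal negative charge. The other is a terminal alkyne, C1 triply bonded to C4, with hydrogen on C4 and the varied group on C1. On the right-hand side stands one molecule, with a five-membered ring of C8, N6, O5, C4 and C1. Two bonds form, the same in both reactions: C8-C1 and O5-C4. C8-N6 and C1-C4, triple on the left, are ring bonds on the right, and the formal charges on N6 and O5 are gone. The varied group sits directly on C1, an atom whose bonds change, on both sides: on the left on the alkyne carbon, on the right on the ring carbon between C8 and C4.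

Which member has the lower, that is the more negative, reaction energy is said only for differences above 1.0 kcal/mol; for both members the reaction energy is taken between the separate, relaxed molecules of the two sides, right-hand side less left-hand side; the same structures, optimised at B3LYP-D3(BJ)/def2-SVP, are used for both kinds of energy, and the harmonic frequencies come from that level; the level B3LYP-D3(BJ)/def2-SVP and the gas phase are common to the four reaction energies; in the zero-point-corrected energy each molecule's electronic energy is raised by the zero-point energy of its harmonic vibrations.

The reaction energies in electronic energy are -77.1 kcal/mol (the tert-butyl member) and -84.5 kcal/mol (the methoxy member), so that the methoxy member lies 7.4 kcal/mol lower.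

In the zero-point-corrected energy the tert-butyl member shows a reaction energy of -72.0 kcal/mol, the methoxy member one of -79.3 kcal/mol, so that the methoxy member lies 7.3 kcal/mol lower.

The difference, the methoxy member's reaction energy less the tert-butyl member's, is what a formal exchange would cost or give: the methoxy member's reaction forwards together with the tert-butyl member's backwards.

The step from electronic energy to the zero-point-corrected energy changes the reaction energy of the tert-butyl member by +5.1 kcal/mol and that of the methoxy member by +5.2 kcal/mol; that takes the difference from -7.4 kcal/mol to -7.3 kcal/mol: a change of 0.1 kcal/mol.

Within the class (245 counted pairs from 172 reactions), a pair's difference changes by a median of 0.2 kcal/mol, against 4.8 kcal/mol for a reaction energy alone, both as sizes; in eight pairs out of ten the change is 0.4 kcal/mol or less; of 156 pairs with a lower member in electronic energy, that member is still the lower in the zero-point-corrected energy in 152, the other one in none, and the call is too close in 4; this pair is one of the pairs counted for the class.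

Looking ahead to the next pair of this class, estimate the difference in the zero-point-corrected energy by the one in electronic energy; eight times out of ten the two lie within 0.4 kcal/mol; the ranking is kept in 152 of 156 ranked pairs; one reaction energy alone shifts by 4.8 kcal/mol in the median, at least double the 0.2 kcal/mol of a difference; the counts compare one setting with the other and give no verdict on the harmonic treatment.

The rule, applied to this pair, misses by 0.1 kcal/mol, within the 0.4 kcal/mol allowed; in electronic energy as in the zero-point-corrected energy, the lower reaction energy belongs to the methoxy member.

How often such an estimate holds was counted on some computed cases of the class; for further cases it may hold less often.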